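`CO[c:1]1[cH:6][cH:9]o[cH:4]1.NC(=O)[CH:7]=[CH2:5]>>CO[C:1]1=[CH:6][C@H:9]2O[C@@H:4]1[CH2:5][C@@H:7]2C(N)=O` and `CO[c:1]1[cH:6][cH:9]o[cH:4]1.O=C[CH:7]=[CH2:5]>>CO[C:1]1=[CH:6][C@H:9]2O[C@@H:4]1[CH2:5][C@@H:7]2C=O`.

One class holds both reactions shown: taken from left to right as drawn, either one is a Diels-Alder reaction.

The carbamoyl member and the formyl member share their furan on the left-hand side: a five-membered ring of C1, C6, C9, the ring oxygen and C4, with a methoxy group on C1. Also on that side, in each reaction, is an alkene in which C7 is double-bonded to the terminal methylene carbon C5. The right-hand side of each reaction holds one bicyclic molecule. Two bonds are new there, C9-C7 and C4-C5. They close a six-membered ring of the carbon atoms C1, C6, C9, C7, C5 and C4, and the ring oxygen bridges C4 and C9 across it. The double bonds C1-C4, C9-C6 and C7-C5 are gone: each drops to a single bond. C6-C1 rises to a double bond. The one group that is changed stands on C7: a carbamoyl group in the carbamoyl member, a formyl group in the formyl member. C7 is itself an atom whose bonds change, so the group sits directly on such an atom on both sides: on an alkene carbon at the left, and on a ring carbon bonded to C9 and C5 at the right.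

Lower means more negative or less positive, and a lower member is named only where the two differ by more than 1.0 kcal/mol; the reaction energies compared are electronic ones, for the gas phase; at neither level is a structure relaxed again: reactants and products stand as optimised at B3LYP-D3(BJ)/def2-SVP; one definition serves both members: right-hand side less left-hand side, taken between the separate, relaxed molecules of the two sides.

The carbamoyl member's reaction energy at B3LYP-D3(BJ)/def2-SVP amounts to -19.0 kcal/mol, the formyl member's to -13.9 kcal/mol; the two differ by 5.1 kcal/mol, with the carbamoyl member the lower.

The reaction energies at B3LYP-D3(BJ)/def2-TZVP are -13.8 kcal/mol (the carbamoyl member) and -9.6 kcal/mol (the formyl member); the difference comes to 4.2 kcal/mol, and the lower value belongs to the carbamoyl member.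

Run the formyl member's reaction forwards and the carbamoyl member's backwards, on paper: the energy of that exchange is the formyl member's reaction energy less the carbamoyl member's.

As the level changes, the carbamoyl member's reaction energy shifts by +5.2 kcal/mol, the formyl member's by +4.3 kcal/mol; that takes the difference from +5.1 kcal/mol to +4.2 kcal/mol: a change of 0.9 kcal/mol.

For this class the count runs over 3,580 pairs, which draw on 3,825 reactions: signs aside, the median is 7.7 kcal/mol for a reaction energy's shift and 0.4 kcal/mol for a difference's change, and 0.9 kcal/mol bounds the change in eight pairs out of ten; of 2,304 pairs with a lower member at B3LYP-D3(BJ)/def2-SVP, that member is still the lower at B3LYP-D3(BJ)/def2-TZVP in 2,049, the other one in 27, and the call is too close in 228; this pair was itself counted.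

On a further pair from this class, the difference at B3LYP-D3(BJ)/def2-TZVP can be put equal to the one at B3LYP-D3(BJ)/def2-SVP, a rule that is off by 0.9 kcal/mol or less eight times out of ten; in 2,049 of the 2,304 ranked pairs the lower member stays the same; the 0.4 kcal/mol of a difference compares with 7.7 kcal/mol for a reaction energy on its own: at least double; the 0.9 kcal/mol reflects how the differences scatter, not how accurate either level is.

For this pair the rule is off by 0.9 kcal/mol, a miss within the 0.9 kcal/mol that covers eight pairs in ten; the carbamoyl member stays the lower member, at B3LYP-D3(BJ)/def2-SVP and at B3LYP-D3(BJ)/def2-TZVP.

How often such an estimate holds was counted on some computed cases of the class; for further cases it may hold less often.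

On the same geometries the more reliable ωB97M-V/def2-TZVP gives reaction energies of -22.6 kcal/mol for the carbamoyl member and -18.7 kcal/mol for the formyl member.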